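Which groups sit on or next to the reacting atoms in `N#CC[N:9]=[N+:6]=[N-:2].C[C:1]#[C:7]C=O>>C[c:1]1[n:9](CC#N)[n:6][n:2][c:7]1C=O`? As drawn, from left to right, this step is a 1,3-dipolar cycloaddition of an azide to an alkyne.

In the azide, three nitrogens stand in a chain: N9, N6 and N2. N9 carries a methylene carbon, and that methylene carbon carries the cyano group, one carbon away from the nitrogen chain. N6, in the middle, bears the formal positive charge. N2, the free end, bears the formal negative charge.

What sits on the alkyne? C1 and C7 are the two carbons of its triple bond. C1 carries a methyl group. C7 carries the aldehyde group, joined through the carbonyl carbon. Neither alkyne carbon bears a hydrogen.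

Which end of the azide meets which end of the alkyne? Two bonds form, N9-C1 and N2-C7. The nitrogen with the methylene carbon on it meets the carbon with the methyl group, and the free nitrogen end meets the carbon with the aldehyde group. At the saddle point, N9, N6, N2, C7 and C1 make up a ring of five atoms.

What becomes of the bonds already there? N9-N6 and N6-N2, each drawn double in the azide, and C1-C7, drawn triple in the alkyne, all remain bonds between the same atoms. Nothing is drawn as breaking.

What is new in the product? It contains one new ring of five members, a triazole, closed by the two new bonds. The formal charges of the azide are gone. N9 now bears the cyanomethyl arm, C1 its methyl group and C7 its aldehyde group, while N6 and N2 stand in the ring bare of substituents.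

Barriers from the separated molecules, in electronic energy, in the gas phase, on geometries optimised at B3LYP-D3(BJ)/def2-SVP. Between B3LYP-D3(BJ)/def2-SVP and ωB97M-V/def2-TZVP this step's barrier moves by +5.3 kcal/mol: from 12.7 kcal/mol to 18.0 kcal/mol. For that change the class's median is +5.8 kcal/mol over 125 steps computed alike; eight of ten lie between +5.1 kcal/mol and +6.7 kcal/mol; this step lies inside that span. The barrier at B3LYP-D3(BJ)/def2-SVP with the class's median added came within 0.9 kcal/mol of the barrier at ωB97M-V/def2-TZVP in eight of ten or more of these steps: allow for as much on a next step of the class. Tried on this step: 18.5 kcal/mol expected, 18.0 kcal/mol found at ωB97M-V/def2-TZVP: off by 0.5 kcal/mol, inside the allowance.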